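`CO[C:8](=[S:5])[O:1][c:3]1ccc(COC(C)=O)cc1`

Notes to self, starting from the drawing. C8 carries three groups: a methoxy group, the sulfur S5 and the oxygen O1. O1 links C8 to the aryl carbon C3. The other substituent on the aryl ring is an acetoxymethyl group, para to C3. The reaction as drawn:

`CO[C:8](=[S:5])[O:1][c:3]1ccc(COC(C)=O)cc1>>CO[C:8]([S:5][c:3]1ccc(COC(C)=O)cc1)=[O:1]`

In the drawing, C3-S5 forms and C3-O1 breaks, while O1-C8 rises to a double bond and C8-S5 drops to a single bond. The methoxy group stays on C8, and the acetoxymethyl group stays on the ring on both sides of the arrow. The step drawn here, read from left to right, is a 1,3 shift of an aryl group from oxygen to sulfur in O-aryl thiono compounds.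

The saddle point and the minima on both sides were optimised at B3LYP-D3(BJ)/def2-SVP, and every other level here is a single point on those geometries. What stays open: how high is the saddle point above the reactant at the level of the optimisation? Where does the product sit? What does a change of basis set alone give, what does a change of functional alone give, and what do the remaining levels give?

Unless the sentence names something else, read every energy as electronic energy at B3LYP-D3(BJ)/def2-SVP in the gas phase and every barrier as measured from the reactant at its lowest located minimum. Start with the level of the optimisation, where the calculation gives the step a 43.6 kcal/mol barrier in electronic energy above the reactant at its lowest located minimum at B3LYP-D3(BJ)/def2-SVP in the gas phase. The product end of the step comes out with a reaction energy that comes to -12.9 kcal/mol in electronic energy between the reactant and the product, each at its lowest located minimum at B3LYP-D3(BJ)/def2-SVP in the gas phase.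

Now the basis set changes and the functional stays. The step has a 42.4 kcal/mol barrier in electronic energy above the reactant at its lowest located minimum at B3LYP-D3(BJ)/6-31G(d)//B3LYP-D3(BJ)/def2-SVP in the gas phase. For the two ends of the step, the single points yield a reaction energy that comes to -13.3 kcal/mol in electronic energy between the reactant and the product, each at its lowest located minimum at B3LYP-D3(BJ)/6-31G(d)//B3LYP-D3(BJ)/def2-SVP in the gas phase. Set against B3LYP-D3(BJ)/def2-SVP, B3LYP-D3(BJ)/6-31G(d)//B3LYP-D3(BJ)/def2-SVP lowers the barrier, counted from the reactant at its lowest located minimum, by 1.2 kcal/mol; both barriers are in electronic energy in the gas phase.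

Next, that basis set stays and the functional changes. Here the saddle point stands at a 48.4 kcal/mol barrier in electronic energy above the reactant at its lowest located minimum at M06-2X/6-31G(d)//B3LYP-D3(BJ)/def2-SVP in the gas phase. The two minima are separated by a reaction energy that comes to -11.7 kcal/mol in electronic energy between the reactant and the product, each at its lowest located minimum at M06-2X/6-31G(d)//B3LYP-D3(BJ)/def2-SVP in the gas phase. Set against B3LYP-D3(BJ)/def2-SVP, M06-2X/6-31G(d)//B3LYP-D3(BJ)/def2-SVP raises the barrier, counted from the reactant at its lowest located minimum, by 4.8 kcal/mol; both barriers are in electronic energy in the gas phase.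

The two levels left differ from the level of the optimisation in both functional and basis set. Take the first of them: the calculation arrives at a 42.2 kcal/mol barrier in electronic energy above the reactant at its lowest located minimum at PBE0-D3(BJ)/def2-TZVP//B3LYP-D3(BJ)/def2-SVP in the gas phase. Its value for the two ends is a reaction energy that comes to -15.4 kcal/mol in electronic energy between the reactant and the product, each at its lowest located minimum at PBE0-D3(BJ)/def2-TZVP//B3LYP-D3(BJ)/def2-SVP in the gas phase. Set against B3LYP-D3(BJ)/def2-SVP, PBE0-D3(BJ)/def2-TZVP//B3LYP-D3(BJ)/def2-SVP lowers the barrier, counted from the reactant at its lowest located minimum, by 1.4 kcal/mol; both barriers are in electronic energy in the gas phase.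

The last single point on the same structures yields a 44.9 kcal/mol barrier in electronic energy above the reactant at its lowest located minimum at ωB97X-D/6-311+G(d,p)//B3LYP-D3(BJ)/def2-SVP in the gas phase. Alongside it stands a reaction energy that comes to -15.2 kcal/mol in electronic energy between the reactant and the product, each at its lowest located minimum at ωB97X-D/6-311+G(d,p)//B3LYP-D3(BJ)/def2-SVP in the gas phase. Set against B3LYP-D3(BJ)/def2-SVP, ωB97X-D/6-311+G(d,p)//B3LYP-D3(BJ)/def2-SVP raises the barrier, counted from the reactant at its lowest located minimum, by 1.3 kcal/mol; both barriers are in electronic energy in the gas phase.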